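In `[CH2:2]=[CH:1][CH:4]=[O:5].Clc1ccc([CH:3]=[CH2:6])cc1>>Clc1ccc([C@H:3]2[O:5][CH:4]=[CH:1][CH2:2][CH2:6]2)cc1`, the aldehyde carbon C4 carries O5 and is joined to C1, and C1 carries the methylene end C2. In the second molecule, C3 bears the chlorophenyl group and stands next to the methylene end C6. Two bonds must form, C2-C6 and O5-C3, and a ring of six atoms closes through C3, O5, C4, C1, C2 and C6. In the drawn product, C2-C1 drops to a single bond, C4-O5 drops to a single bond, C6-C3 drops to a single bond, and C1-C4 rises to a double bond. The step drawn here, read from left to right, is a hetero-Diels-Alder reaction of a heterodiene with an alkene. Its transition state is endo, and the reacting atoms form a ring of six atoms there.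

How high is that saddle point? Which kind of energy is meant, and from which zero is the height counted? One saddle point answers to several numbers, and each needs its own name. The level is ωB97M-V/def2-TZVP//B3LYP-D3(BJ)/def2-SVP in the gas phase, the energies are given in electronic energy and a barrier is counted from the separated molecules, unless something else is named. The endo transition state has a barrier of 20.4 kcal/mol at ωB97M-V/def2-TZVP//B3LYP-D3(BJ)/def2-SVP in the gas phase, in electronic energy, above the separated molecules. Zero-point energy enters next, and the step then has a barrier of 22.5 kcal/mol at ωB97M-V/def2-TZVP//B3LYP-D3(BJ)/def2-SVP in the gas phase, in electronic energy with zero-point energy, above the separated molecules.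

The enthalpy of activation is the difference in enthalpy between the transition state and the reactants at constant pressure. For this step the calculation finds a barrier of 21.5 kcal/mol at ωB97M-V/def2-TZVP//B3LYP-D3(BJ)/def2-SVP in the gas phase, in enthalpy, above the separated molecules. Free energy is the next kind, with a barrier of 35.9 kcal/mol at ωB97M-V/def2-TZVP//B3LYP-D3(BJ)/def2-SVP in the gas phase, in free energy (harmonic, 1 atm), above the separated molecules. The treatment of the low modes comes into play here, and the Grimme scheme gives a barrier of 36.2 kcal/mol at ωB97M-V/def2-TZVP//B3LYP-D3(BJ)/def2-SVP in the gas phase, in free energy (low modes after Grimme, 1 atm), above the separated molecules. The standard state remains as a setting. The harmonic treatment then gives a barrier of 34.0 kcal/mol at ωB97M-V/def2-TZVP//B3LYP-D3(BJ)/def2-SVP in the gas phase, in free energy (harmonic, 1 M), above the separated molecules. The Grimme scheme gives a barrier of 34.3 kcal/mol at ωB97M-V/def2-TZVP//B3LYP-D3(BJ)/def2-SVP in the gas phase, in free energy (low modes after Grimme, 1 M), above the separated molecules.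

From where is the climb counted? The two molecules also form a complex, a minimum at the reactant end of the path, and this minimum is a zero of its own. Taken from there, the saddle point has a barrier of 23.4 kcal/mol at ωB97M-V/def2-TZVP//B3LYP-D3(BJ)/def2-SVP in the gas phase, in electronic energy, above the complex of the two partners. The free-energy count from the same minimum comes to a barrier of 26.6 kcal/mol at ωB97M-V/def2-TZVP//B3LYP-D3(BJ)/def2-SVP in the gas phase, in free energy (low modes after Grimme, 1 atm), above the complex of the two partners. Counted from the complex of the two partners the barrier in electronic energy at B3LYP-D3(BJ)/def2-SVP in the gas phase is 5.0 kcal/mol higher than counted from the separated molecules. The depth of the complex is no sharp number here: in a double-zeta basis close partners borrow each other's basis functions, and that lowers both the complex and the transition state by a few kcal/mol against the separated molecules.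

Where does the step lead? The step shows a -24.9 kcal/mol reaction energy at B3LYP-D3(BJ)/def2-SVP in the gas phase, in electronic energy, between the minima at the two ends of the path. The step has a -27.2 kcal/mol reaction energy at ωB97M-V/def2-TZVP//B3LYP-D3(BJ)/def2-SVP in the gas phase, in electronic energy, between the minima at the two ends of the path.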